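`O=[S:1]1(=O)[CH2:4][C:3](F)=[CH:9][C@@H:7]1c1ccccc1>>O=[S:1]=O.F[C:3](=[CH2:4])/[CH:9]=[CH:7]/c1ccccc1`

`O=[S:1]1(=O)[CH2:4][C:3](Cl)=[CH:9][C@H:7]1c1ccccc1>>O=[S:1]=O.Cl[C:3](=[CH2:4])/[CH:9]=[CH:7]/c1ccccc1`

Taken from left to right as drawn, the one reaction is a cheletropic loss of sulfur dioxide from a 3-sulfolene to a diene and so is the other.

In the fluoro member and in the chloro member alike, the left-hand side is one molecule with a five-membered ring, and the right-hand side is two molecules: sulfur dioxide and an open-chain diene. The ring is made up of S1, C4, C3, C9 and C7, with C4 a methylene carbon and C7 the carbon that bears the phenyl group. Two bonds break, C4-S1 and C7-S1, for both members, and S1 stands on the right-hand side in the sulfur dioxide alone. Among the carbon atoms, C4-C3 rises to a double bond, C9-C7 rises to a double bond, and C3-C9 drops to a single bond. The new C9-C7 double bond is drawn trans, and C7 is a stereocentre on the left-hand side only. The one group changed is the halogen on C3: fluorine in the fluoro member, chlorine in the chloro member. On the left-hand side, C3 is an atom of the C3-C9 double bond, next to C4 and two bonds away from S1. On the right-hand side, the halogen remains on C3, the inner diene carbon between C4 and C9, so it sits on an atom whose bonds change order and next to an atom that loses its bond to S1.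

Right-hand side less left-hand side, taken between the separate, relaxed molecules of the two sides: that is either member's reaction energy; a difference of 1.0 kcal/mol or less is too close to call; above that, the lower reaction energy is the more negative or less positive one; only the level changes; the reaction energies stay electronic and in the gas phase; the four numbers rest on the structures optimised at B3LYP-D3(BJ)/def2-SVP.

At M06-2X/def2-TZVP the fluoro member shows a reaction energy of 8.9 kcal/mol, the chloro member one of 11.0 kcal/mol; the two differ by 2.1 kcal/mol, with the fluoro member the lower.

Taken at ωB97M-V/def2-TZVP, the reaction energy is 10.6 kcal/mol in the fluoro member's case and 12.7 kcal/mol in the chloro member's, so that the fluoro member lies 2.1 kcal/mol lower.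

The difference, the chloro member's reaction energy less the fluoro member's, is itself a reaction energy: that of a formal exchange, the chloro member's reaction run forwards and the fluoro member's run backwards.

Putting ωB97M-V/def2-TZVP in place of M06-2X/def2-TZVP shifts the fluoro member's reaction energy by +1.7 kcal/mol and the chloro member's by +1.7 kcal/mol: the difference stays at +2.1 kcal/mol, the same to the tenth.

For 397 pairs from 293 reactions of the class, this change of level shifts a reaction energy by 0.9 kcal/mol and the difference within a pair by 0.2 kcal/mol, median sizes; in eight pairs out of ten the difference changes by at most 0.5 kcal/mol; a lower member can be named at M06-2X/def2-TZVP in 300 pairs: at ωB97M-V/def2-TZVP the same member is lower in 285, the other in none, and the call is too close in 15; that count includes this pair.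

Looking ahead to the next pair of this class, no correction is applied: the difference at M06-2X/def2-TZVP is taken over at ωB97M-V/def2-TZVP, and eight times out of ten that misses by 0.5 kcal/mol or less; the ranking is kept in 285 of 300 ranked pairs; single reaction energies are shifted at least twice as much, 0.9 kcal/mol against 0.2 kcal/mol in the median; whether either level is right in itself, these counts do not say.

The rule holds exactly here: the difference is the same to the tenth at both settings; the fluoro member stays the lower member, at M06-2X/def2-TZVP and at ωB97M-V/def2-TZVP.

How often such an estimate holds was counted on some computed cases of the class; for further cases it may hold less often.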